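Both reactants, `CC[C:1]1=[CH:6][CH2:7][C:3](=[O:2])[C@@H:4]1C` and `CC(=O)N(C)[C:1]1=[CH:6][CH2:7][C:3](=[O:2])[C@H:4]1C`, are five-membered ring ketones. In each, the carbonyl carbon C3 is bonded to C7 and to C4, and C4 carries a methyl group. The ring double bond joins C1 to C6. The two members differ at C1, which bears an ethyl group in one and an acetyl(methyl)amino group, attached through nitrogen, in the other.

Where does that group sit relative to the reacting atoms? C7-C3 and C4-C3 break, and C3 leaves with O2 as carbon monoxide. C7-C6 and C1-C4 rise to double bonds and C3-O2 to a triple bond, while C6-C1 drops to a single bond. The varied group therefore stands on a reacting atom, next to C4, which loses its bond to C3.

What should the group do to the barrier? The forecaster thought the ethyl group would do little for the transition state. It expected the nitrogen lone pair of the acetyl(methyl)amino group to push electron density into an allyl-like system developing over C4, C1 and C6 as C4-C3 stretches. The forecaster reasoned that this push would grow along the path and would help the transition state beyond the reactant. The forecaster concluded that the acetyl(methyl)amino member would have the lower barrier and guessed the gap between the two members as well.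

Energies now enter: the level is ωB97M-V/def2-TZVP//B3LYP-D3(BJ)/def2-SVP in the gas phase and the energies are given in electronic energy, unless something else is named; a barrier is counted from the reactant at its lowest located minimum. The blind forecast that the acetyl(methyl)amino member would have the lower barrier holds: the barrier in electronic energy above the reactant at its lowest located minimum at ωB97M-V/def2-TZVP//B3LYP-D3(BJ)/def2-SVP in the gas phase for the ethyl member, 56.2 kcal/mol, is higher than that for the acetyl(methyl)amino member, 54.5 kcal/mol. On the gap itself, the blind forecast of 2.0 kcal/mol for the gap by which the acetyl(methyl)amino member would lie below the other, both barriers taken in electronic energy above the reactant at its lowest located minimum at ωB97M-V/def2-TZVP//B3LYP-D3(BJ)/def2-SVP in the gas phase, came out 0.3 kcal/mol too large, which counts as a hit.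

What does the change do from one member to the other? In the calculation, the barrier in electronic energy above the reactant at its lowest located minimum at ωB97M-V/def2-TZVP//B3LYP-D3(BJ)/def2-SVP in the gas phase of the acetyl(methyl)amino member lies 1.7 kcal/mol below that of the ethyl member.

Next come the two breaking bonds at each transition state. The bond orders are of Wiberg's kind, in the IAO basis and the charges are IAO charges, at B3LYP-D3(BJ)/def2-SVP. Take the ethyl group: C7-C3 and C4-C3 are about equally far along at the transition state of the ethyl member. Then the acetyl(methyl)amino group: C7-C3 and C4-C3 are about equally far along at the transition state of the acetyl(methyl)amino member.

What of the progress of each bond and the charges on the ring carbons? Set side by side, the two members are about the same in the share of its change in bond order that C7-C3 has made, the share of its change in bond order that C4-C3 has made, the charge on C7, the charge on C4 and the charge on C3, all at the transition state. As for the place of the saddle point on the path, the transition state is central in both members.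

Where does each step end, with the diene and carbon monoxide apart? The reaction energy in electronic energy between the separate, relaxed molecules of the two sides at ωB97M-V/def2-TZVP//B3LYP-D3(BJ)/def2-SVP in the gas phase for the acetyl(methyl)amino member, 22.6 kcal/mol, is lower than that for the ethyl member, 25.8 kcal/mol.

A last question concerns the two barriers on the geometry's own footing. The barrier in electronic energy above the reactant at its lowest located minimum at B3LYP-D3(BJ)/def2-SVP in the gas phase for the acetyl(methyl)amino member, 51.8 kcal/mol, is lower than that for the ethyl member, 53.3 kcal/mol.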